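Two bonds have to be made in `CC(C)/[CH:3]=[S+:2]/[O-:5].CCOC(=O)C[C:4]#[CH:1]>>CCOC(=O)C[C:4]1=[CH:1][O:5][S:2][C@H:3]1C(C)C`: C3-C4 and O5-C1. Nothing breaks outright as drawn: C3-S2 drops to a single bond, and C4-C1 goes from a triple bond to a double bond. C3 keeps its isopropyl group, C4 keeps the methylene arm that carries the ester group, and a hydrogen stays on C1. The product holds a five-membered ring made of C1, C4, C3, S2 and O5.

The step drawn here, read from left to right, is a 1,3-dipolar cycloaddition of a sulfine (a thiocarbonyl oxide) to an alkyne.

That much can be read from the structures. The drawing leaves open the height of the climb to the saddle point, where the reacting atoms form a ring of five atoms. How high is that barrier? Which number is meant by it, given that one saddle point carries several energies? What separates each of those numbers from the next?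

A common footing comes first: energies are given in electronic energy at ωB97M-V/def2-TZVP//B3LYP-D3(BJ)/def2-SVP in the gas phase, unless something else is named, and a barrier is counted from the separated molecules. In the calculation the step carries a barrier of 20.6 kcal/mol in electronic energy above the separated molecules at ωB97M-V/def2-TZVP//B3LYP-D3(BJ)/def2-SVP in the gas phase.

What happens once vibrations enter? Zero-point energy is the vibrational energy that every molecule retains in its lowest state. With this term included, the step has a barrier of 22.0 kcal/mol in electronic energy with zero-point energy above the separated molecules at ωB97M-V/def2-TZVP//B3LYP-D3(BJ)/def2-SVP in the gas phase. Going from electronic energy to electronic energy with zero-point energy at B3LYP-D3(BJ)/def2-SVP in the gas phase raises the barrier, counted from the separated molecules, by 1.4 kcal/mol.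

Where does enthalpy place the saddle point? Next comes a barrier of 21.3 kcal/mol in enthalpy above the separated molecules at ωB97M-V/def2-TZVP//B3LYP-D3(BJ)/def2-SVP in the gas phase. Going from electronic energy to enthalpy at B3LYP-D3(BJ)/def2-SVP in the gas phase moves the barrier, counted from the separated molecules, by 0.7 kcal/mol, which counts as about the same.

And free energy, the kind that brings a standard state with it? The harmonic treatment yields a barrier of 35.7 kcal/mol in free energy (harmonic, 1 atm) above the separated molecules at ωB97M-V/def2-TZVP//B3LYP-D3(BJ)/def2-SVP in the gas phase. Going from electronic energy to free energy (harmonic, 1 atm) at B3LYP-D3(BJ)/def2-SVP in the gas phase raises the barrier, counted from the separated molecules, by 15.1 kcal/mol.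

What does the handling of the low modes do to this figure? Treated after Grimme, they give a barrier of 36.4 kcal/mol in free energy (low modes after Grimme, 1 atm) above the separated molecules at ωB97M-V/def2-TZVP//B3LYP-D3(BJ)/def2-SVP in the gas phase. Going from electronic energy to free energy (low modes after Grimme, 1 atm) at B3LYP-D3(BJ)/def2-SVP in the gas phase raises the barrier, counted from the separated molecules, by 15.8 kcal/mol.

The choice of standard state is the remaining question. The harmonic treatment, taken to the other standard state, gives a barrier of 33.8 kcal/mol in free energy (harmonic, 1 M) above the separated molecules at ωB97M-V/def2-TZVP//B3LYP-D3(BJ)/def2-SVP in the gas phase. The Grimme treatment, taken to that same state, gives a barrier of 34.5 kcal/mol in free energy (low modes after Grimme, 1 M) above the separated molecules at ωB97M-V/def2-TZVP//B3LYP-D3(BJ)/def2-SVP in the gas phase.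

Where does the step lead?

The path ends with a reaction energy in electronic energy between the minima at the two ends of the path at ωB97M-V/def2-TZVP//B3LYP-D3(BJ)/def2-SVP in the gas phase that comes to -47.1 kcal/mol.

The same path has a reaction energy in electronic energy between the minima at the two ends of the path at B3LYP-D3(BJ)/def2-SVP in the gas phase that comes to -56.8 kcal/mol.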